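The groups at the reacting atoms can be read directly from the drawn step, `F[B-:8](F)([CH2:9][CH:7]=[CH2:2])[N+:3](C1CC1)=[CH2:6]>>F[B:8](F)[N:3](C1CC1)[CH2:6][CH2:2][CH:7]=[CH2:9]`. The step drawn here, read from left to right, is a transfer of the allyl group from boron to the imine carbon within the adduct of an allylborane with an imine, over a ring of six, giving an aminoborane.

The reactant, `[CH2:2]=[CH:7][CH2:9][B-:8](F)(F)[N+:3](=[CH2:6])C1CC1`, is one molecule with two formal charges: boron B8 is negative, nitrogen N3 is positive, and the two atoms are joined directly. B8 carries two fluorine atoms and the allyl group, attached through its methylene carbon C9; the allyl chain runs from C9 through C7 to the terminal methylene carbon C2, with C2-C7 drawn double. N3 carries a cyclopropyl group, and its double bond runs to the methylene carbon C6.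

The product, `[CH2:9]=[CH:7][CH2:2][CH2:6][N:3]([B:8](F)F)C1CC1`, is also one molecule, and it has no formal charges. C2-C6 is the new bond, joining two methylene carbons, and C9-B8 is gone. B8 has three bonds in the product and four in the reactant. C7-C9 rises to a double bond, and C2-C7 drops to a single bond. N3-C6 also drops to a single bond. N3 now bears a chain of four carbons, C6, C2, C7 and C9, and this chain ends in the terminal methylene carbon C9.

Throughout this class one molecule becomes another; the two reaction energies told here are taken between the reactant and the product, each at its lowest located minimum, as the product side's energy less the reactant side's; a single level serves throughout, B3LYP-D3(BJ)/def2-SVP in the gas phase, for geometries and harmonic frequencies too. The correction of this step is +1.8 kcal/mol: its reaction energy is -26.8 kcal/mol in electronic energy and -25.0 kcal/mol with zero-point energy. The correction is a change in zero-point energy, the energy that every vibration keeps even at absolute zero: as many molecules leave as entered, and what changes is how stiff the vibrations are. Whatever the class, over 17,607 computed steps in which one molecule becomes another, the largest with 26 non-hydrogen atoms, the median correction is 0.0 kcal/mol, four in five from -0.9 kcal/mol to +1.9 kcal/mol; where no class is known, the rule by the count of molecules adds nothing to the electronic reaction energy; keep a margin of 1.9 kcal/mol. The 192 steps counted for this class have their median correction at +1.8 kcal/mol, and four in five of the corrections lie between +1.5 kcal/mol and +2.1 kcal/mol; the step told here stands inside that range. The class's rule gives a further step's reaction energy with zero-point energy as its electronic reaction energy plus 1.8 kcal/mol, and its margin is 0.3 kcal/mol, and at least four in five of the counted corrections lie that near the median; a margin here is on the correction alone, not on the reaction energy's own accuracy. Worked on this step, the rule by the count of molecules keeps -26.8 kcal/mol; the calculation has -25.0 kcal/mol; the two lie 1.8 kcal/mol apart, inside the count's margin of 1.9 kcal/mol. With the class's median, -26.8 kcal/mol plus 1.8 kcal/mol, the estimate for this step, -25.0 kcal/mol, meets the computed value to the tenth; here the class's rule comes nearer.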